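Start with the bonds, in the reaction as drawn: `C[CH2:6][c:1]1[n:9][o:2][c:8](=O)[o:5]1>>C[CH2:6][N:9]=[C:1]=[O:5].O=[C:8]=[O:2]`. C6-N9 forms; C6-C1 breaks, N9-O2 breaks, C8-O5 breaks. C1-O5 rises to a double bond, and O2-C8 rises to a double bond. The reactant carries a five-membered ring. Walking round it from the carbon that bears the group, the atoms are C1, N9, O2, C8 and O5, and C8 keeps the doubly bonded oxygen it starts with. Read as a whole, C6 moves from C1 to N9, and the ring opens into two molecules, `CCN=C=O` and `O=C=O`. All of these changes belong to the same step.

What has to be known next is what differs from member to member. Four members share that ring and a methylene C6 on C1: the ethyl member `C[CH2:6][c:1]1[n:9][o:2][c:8](=O)[o:5]1`, the isobutyl member `CC(C)[CH2:6][c:1]1[n:9][o:2][c:8](=O)[o:5]1`, the propyl member `CC[CH2:6][c:1]1[n:9][o:2][c:8](=O)[o:5]1` and the (trimethylsilyl)methyl member `C[Si](C)(C)[CH2:6][c:1]1[n:9][o:2][c:8](=O)[o:5]1`. The group on C1 reaches the ring through C6 in every case, and the variation starts one atom beyond it. In the ethyl member C6 carries a methyl carbon. In the propyl member it carries a methylene carbon that leads on to a methyl. In the isobutyl member it carries a carbon that bears two methyls. In the (trimethylsilyl)methyl member the neighbour of C6 is silicon, with three methyls on it. As drawn, the members form two groups: three with carbon next to C6, one with silicon there. Every atom that varies lies outside the set of labelled reacting atoms.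

Two questions stay open. Does a change one atom beyond C6 reach the barrier at all? Does silicon in that place set its member apart from the three carbon chains? A number needs its terms fixed: the level is ωB97M-V/def2-TZVP//B3LYP-D3(BJ)/def2-SVP in the gas phase and the energies are given in electronic energy, unless something else is named; a barrier is counted from the reactant at its lowest located minimum. Set the ethyl and isobutyl members side by side: the barrier in electronic energy above the reactant at its lowest located minimum at ωB97M-V/def2-TZVP//B3LYP-D3(BJ)/def2-SVP in the gas phase for the ethyl member, 42.1 kcal/mol, and that for the isobutyl member, 42.9 kcal/mol, are about the same. Next put the propyl member beside the (trimethylsilyl)methyl member: the barrier in electronic energy above the reactant at its lowest located minimum at ωB97M-V/def2-TZVP//B3LYP-D3(BJ)/def2-SVP in the gas phase for the (trimethylsilyl)methyl member, 41.8 kcal/mol, is lower than that for the propyl member, 43.2 kcal/mol. How wide is the field? The four members cover a range of 1.4 kcal/mol between the lowest and the highest value of the barrier in electronic energy above the reactant at its lowest located minimum at ωB97M-V/def2-TZVP//B3LYP-D3(BJ)/def2-SVP in the gas phase in the series.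

A further question is open: which other quantity changes from member to member? One quantity at a time. The reaction energy comes first: how different are the two ends of the step across the four? In rising order of the reaction energy in electronic energy between the separate, relaxed molecules of the two sides at ωB97M-V/def2-TZVP//B3LYP-D3(BJ)/def2-SVP in the gas phase: the ethyl member, -35.7 kcal/mol, and the propyl member, -35.6 kcal/mol, and the isobutyl member, -35.5 kcal/mol, about the same; the (trimethylsilyl)methyl member, -30.7 kcal/mol.

Those values describe the ends of the step. What has to be known about its middle? Any talk of how far a bond has come needs a definition: bond orders are Wiberg bond orders in the IAO basis, at B3LYP-D3(BJ)/def2-SVP. Where on the path does the saddle point lie? The transition state is central in all four members. Take the ethyl member bond by bond, beginning at C6: C6-N9 has made 14% of its change in bond order at the transition state of the ethyl member, and C6-C1 has made 20% of its change in bond order. Then come the two ring bonds: N9-O2 has made 65% of its change in bond order, and C8-O5 has made 83% of its change in bond order. The four forming and breaking bonds have made 46% of their change in bond order on average.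

Does the (trimethylsilyl)methyl member, with silicon next to C6, show another distribution? Start at C6 again: at the transition state of the (trimethylsilyl)methyl member, C6-C1 and C6-N9 are about equally far along. Then the two ring bonds: N9-O2 has made 66% of its change in bond order at the transition state of the (trimethylsilyl)methyl member, and C8-O5 has made 82% of its change in bond order. The four forming and breaking bonds have made 46% of their change in bond order on average.

One length can be set against all four members. How far apart are C8 and O5 at the saddle point? The optimised structures show C8-O5 at 2.20 Å at the transition state of the ethyl member and C8-O5 at 2.19 Å at the transition state of the isobutyl member. The other two have C8-O5 at 2.20 Å at the transition state of the propyl member and C8-O5 at 2.16 Å at the transition state of the (trimethylsilyl)methyl member.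

One last measure remains: how evenly do the bonds change across the step? The calculation reports a synchronicity of 0.58 at the transition state of the ethyl member and a synchronicity of 0.58 at the transition state of the isobutyl member. Beside these stand a synchronicity of 0.58 at the transition state of the propyl member and a synchronicity of 0.59 at the transition state of the (trimethylsilyl)methyl member.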